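Look at the groups in `CC(=O)/[CH:3]=[N+:2](/C)[O-:7].Br[C:8]#[CH:5]>>CC(=O)[C@@H:3]1[N:2](C)[O:7][C:8](Br)=[CH:5]1`: an acetyl group sits on C3, a methyl group on N2, and the bromine on C8, while C5 carries a hydrogen. What has to change? C3-C5 and O7-C8 are the new bonds, and C3-N2 drops to a single bond. As drawn, from left to right, this step is a 1,3-dipolar cycloaddition of a nitrone to an alkyne.

What would you predict from these groups alone? The forecaster reasoned that the acetyl group would pull electron density from C3 and make the nitrone a poorer nucleophile at carbon. It thought the bromine would leave the alkyne only weakly activated. The forecaster expected a mediocre orbital match and a raised barrier from these two points. The forecaster expected the reaction to release energy, since a triple bond would become a double bond and two strong sigma bonds would form.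

So how high is the climb? The setting, unless another is named: electronic energy, ωB97M-V/def2-TZVP//B3LYP-D3(BJ)/def2-SVP, the gas phase, with a barrier measured from the separated molecules. The calculation finds an 11.4 kcal/mol barrier at ωB97M-V/def2-TZVP//B3LYP-D3(BJ)/def2-SVP in the gas phase, in electronic energy, above the separated molecules. The blind forecast of 15.5 kcal/mol for the barrier in electronic energy above the separated molecules at ωB97M-V/def2-TZVP//B3LYP-D3(BJ)/def2-SVP in the gas phase came out 4.1 kcal/mol too high.

But where does your count start? Two partners can also begin from the complex they form. Move the zero there and you read a 15.7 kcal/mol barrier at ωB97M-V/def2-TZVP//B3LYP-D3(BJ)/def2-SVP in the gas phase, in electronic energy, above the complex of the two partners. How far apart do the two zeros lie? Counted from the complex of the two partners the barrier in electronic energy at B3LYP-D3(BJ)/def2-SVP in the gas phase is 5.6 kcal/mol higher than counted from the separated molecules. One caution: in a basis of this size each partner borrows the other's basis functions once the two are close, which lowers the complex and the transition state by a few kcal/mol against the separated molecules (basis-set superposition).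

Now keep the geometries and change the level. What does each level give? On the geometries optimised at B3LYP-D3(BJ)/def2-SVP, the saddle point's and those of the minima on both sides, the barrier in electronic energy above the separated molecules in the gas phase comes to 8.2 kcal/mol at B3LYP-D3(BJ)/def2-SVP, 7.0 kcal/mol at PBE0-D3(BJ)/def2-SVP, 10.8 kcal/mol at ωB97X-D/def2-SVP and 11.4 kcal/mol at ωB97M-V/def2-TZVP. Take the level of the geometries as your reference. In electronic energy in the gas phase, the change from B3LYP-D3(BJ)/def2-SVP to PBE0-D3(BJ)/def2-SVP//B3LYP-D3(BJ)/def2-SVP lowers the barrier, counted from the separated molecules, by 1.2 kcal/mol, while in electronic energy in the gas phase, the change from B3LYP-D3(BJ)/def2-SVP to ωB97X-D/def2-SVP//B3LYP-D3(BJ)/def2-SVP raises the barrier, counted from the separated molecules, by 2.6 kcal/mol.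

Where does the step lead? The calculation gives a -54.1 kcal/mol reaction energy at ωB97M-V/def2-TZVP//B3LYP-D3(BJ)/def2-SVP in the gas phase, in electronic energy, between the separate, relaxed molecules of the two sides. The blind forecast of -42.0 kcal/mol for the reaction energy in electronic energy between the separate, relaxed molecules of the two sides at ωB97M-V/def2-TZVP//B3LYP-D3(BJ)/def2-SVP in the gas phase came out 12.1 kcal/mol too high. The path has a -49.8 kcal/mol reaction energy at ωB97M-V/def2-TZVP//B3LYP-D3(BJ)/def2-SVP in the gas phase, in electronic energy, between the minima at the two ends of the path. The same path shows a -44.6 kcal/mol reaction energy at B3LYP-D3(BJ)/def2-SVP in the gas phase, in electronic energy, between the minima at the two ends of the path.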